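I start with what is drawn. The reactant is `c1cc([C@@H:6]([O:4][CH:1]=[CH2:8])[CH:5]=[CH2:7])ccn1`. C6 carries three things: the ether oxygen O4, a vinyl group made of C5 and C7, and a pyridine ring joined through the carbon opposite its nitrogen. O4 in turn carries a second vinyl group, C1 and C8. I count the chain C8, C1, O4, C6, C5, C7. Its two ends are both methylene carbons.

Now the product, `c1cc(/[CH:6]=[CH:5]/[CH2:7][CH2:8][CH:1]=[O:4])ccn1`. C8-C7 forms. O4-C6 breaks. C1-O4 rises to a double bond, and that gives an aldehyde. C6-C5 rises to a double bond next to the pyridine ring. C8-C1 drops to a single bond. C5-C7 drops to a single bond. At the saddle point the reacting atoms form a ring of six atoms, in the boat shape.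

What would one expect without numbers? The forecaster reasoned that the ring on C6 should ease the loss of the bond to oxygen. It thought the pyridine would help less than a plain phenyl ring would. It expected the boat shape to cost extra over a chair, and it guessed the barrier by adding that cost to its chair estimate. For the reaction energy the forecaster expected a strong release, since a carbonyl group would form and the new alkene would be conjugated with the ring.

I need a convention before any energy: what follows is electronic energy at ωB97M-V/def2-TZVP on geometries from B3LYP-D3(BJ)/def2-SVP in the gas phase wherever nothing else is named, with each barrier counted from the reactant at its lowest located minimum. For this saddle point the calculation gives a barrier in electronic energy above the reactant at its lowest located minimum at ωB97M-V/def2-TZVP//B3LYP-D3(BJ)/def2-SVP in the gas phase that comes to 35.8 kcal/mol. On the height of the climb, the blind forecast of 31.0 kcal/mol for the barrier in electronic energy above the reactant at its lowest located minimum at ωB97M-V/def2-TZVP//B3LYP-D3(BJ)/def2-SVP in the gas phase lies 4.8 kcal/mol under the calculated value. Between the two sides I find a -19.8 kcal/mol reaction energy in electronic energy between the separate, relaxed molecules of the two sides at ωB97M-V/def2-TZVP//B3LYP-D3(BJ)/def2-SVP in the gas phase. The blind forecast of -20.0 kcal/mol for the reaction energy in electronic energy between the separate, relaxed molecules of the two sides at ωB97M-V/def2-TZVP//B3LYP-D3(BJ)/def2-SVP in the gas phase lies 0.2 kcal/mol under the calculated value and counts as a hit.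

That barrier was one kind of energy. I go through the others in turn. Zero-point energy is the vibrational energy that a molecule keeps even in its lowest vibrational state. Adding it leaves a barrier in electronic energy with zero-point energy above the reactant at its lowest located minimum at ωB97M-V/def2-TZVP//B3LYP-D3(BJ)/def2-SVP in the gas phase that comes to 34.2 kcal/mol. Next comes enthalpy, with a barrier in enthalpy above the reactant at its lowest located minimum at ωB97M-V/def2-TZVP//B3LYP-D3(BJ)/def2-SVP in the gas phase that comes to 34.0 kcal/mol. Then free energy: going from electronic energy to free energy (harmonic, 1 atm) at B3LYP-D3(BJ)/def2-SVP in the gas phase lowers the barrier, counted from the reactant at its lowest located minimum, by 1.8 kcal/mol. That step yields a barrier in free energy (harmonic, 1 atm) above the reactant at its lowest located minimum at ωB97M-V/def2-TZVP//B3LYP-D3(BJ)/def2-SVP in the gas phase that comes to 34.1 kcal/mol. Now I change the treatment of the low modes and obtain a barrier in free energy (low modes after Grimme, 1 atm) above the reactant at its lowest located minimum at ωB97M-V/def2-TZVP//B3LYP-D3(BJ)/def2-SVP in the gas phase that comes to 34.3 kcal/mol. The standard state remains, and with it I arrive at a barrier in free energy (low modes after Grimme, 1 M) above the reactant at its lowest located minimum at ωB97M-V/def2-TZVP//B3LYP-D3(BJ)/def2-SVP in the gas phase that comes to 34.3 kcal/mol.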